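`N[CH:6]([C:4](=O)[CH:5]=[CH2:9])[NH2:2]`

Bonds first. C9-H2 forms. N2-H2 breaks. C6-C4 breaks. That is the skeleton of the step, and I write the whole of it down with its labels: `N[CH:6]([C:4](=O)[CH:5]=[CH2:9])[NH2:2]>>[H]/[N:2]=[CH:6]/N.O=[C:4]=[CH:5][CH3:9]`.

Now I read the starting structure, `N[CH:6]([C:4](=O)[CH:5]=[CH2:9])[NH2:2]`. C6 carries two amino groups and is joined to the carbonyl carbon C4. C4 is joined to C5, and C5 is doubly bonded to the terminal methylene C9. H2 sits on N2, one of the two nitrogens on C6.

I follow the hydrogen. H2 leaves N2 and lands on C9, which becomes a methyl group. C5-C9 drops to a single bond. C4-C5 rises to a double bond. C4 keeps its oxygen, so one fragment is `O=[C:4]=[CH:5][CH3:9]`. On the other side C6 has let go of C4, and C6-N2 rises to a double bond. That fragment is `[H]/[N:2]=[CH:6]/N`. One molecule in, two molecules out.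

I count the reacting atoms round: H2, N2, C6, C4, C5, C9, and back to H2. At the saddle point they form a ring of six atoms.

The saddle point and the minima on both sides were optimised at B3LYP-D3(BJ)/def2-SVP in the gas phase. The other levels are single points on those geometries.

What is open? How high is the barrier at the geometry's own level? What do the other two levels give for it? How does the reaction energy come out at each? And which way does each level shift the barrier?

A convention before any energy: unless something else is named, an energy here is an electronic energy at B3LYP-D3(BJ)/def2-SVP in the gas phase, and a barrier is counted from the minimum at the reactant end of the path.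

The barriers come now. The calculation finds that with the saddle point and the minima on both sides kept as optimised at B3LYP-D3(BJ)/def2-SVP, the barrier in electronic energy above the minimum at the reactant end of the path in the gas phase comes to 42.2 kcal/mol at B3LYP-D3(BJ)/def2-SVP, 50.6 kcal/mol at M06-2X/def2-TZVP and 52.5 kcal/mol at ωB97M-V/def2-TZVP.

Next the reaction energies, level by level. At the geometry's own level the calculation gives a 1.6 kcal/mol reaction energy in electronic energy between the minima at the two ends of the path at B3LYP-D3(BJ)/def2-SVP in the gas phase. The next level gives a 2.8 kcal/mol reaction energy in electronic energy between the minima at the two ends of the path at M06-2X/def2-TZVP//B3LYP-D3(BJ)/def2-SVP in the gas phase. The third gives a 3.3 kcal/mol reaction energy in electronic energy between the minima at the two ends of the path at ωB97M-V/def2-TZVP//B3LYP-D3(BJ)/def2-SVP in the gas phase.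

Then the shifts of the barrier, in the same order of levels. By the calculation, set against B3LYP-D3(BJ)/def2-SVP, M06-2X/def2-TZVP//B3LYP-D3(BJ)/def2-SVP raises the barrier, counted from the minimum at the reactant end of the path, by 8.4 kcal/mol, both in electronic energy in the gas phase. Likewise, set against B3LYP-D3(BJ)/def2-SVP, ωB97M-V/def2-TZVP//B3LYP-D3(BJ)/def2-SVP raises the barrier, counted from the minimum at the reactant end of the path, by 10.3 kcal/mol, both in electronic energy in the gas phase.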